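Student: Which bonds have to be made and broken in `COC(=O)[CH:5]=[N+:1]=[N-:6].CCS(=O)(=O)[C:3]#[N:7]>>CCS(=O)(=O)[C:3]1=[N:7][N:6]=[N:1][C@@H:5]1C(=O)OC`, and how firm is the barrier of this step?

Tutor: Two bonds have to be made, C5-C3 and N6-N7, and no bond has to be broken outright: every pair of atoms joined in the reactants stays joined in the product. The step drawn here, read from left to right, is a 1,3-dipolar cycloaddition of a diazo compound to a nitrile.

Take the two molecules in turn. The diazo compound is `COC(=O)[CH:5]=[N+:1]=[N-:6]`, methyl diazoacetate. Its chain of three reacting atoms runs C5, N1, N6. C5 carries one hydrogen and the methyl ester group, and it is double-bonded to N1. N1 bears the formal positive charge and is double-bonded to the end nitrogen N6, which bears the formal negative charge. The nitrile is `CCS(=O)(=O)[C:3]#[N:7]`. Its carbon C3 is joined by a triple bond to N7 and by a single bond to the sulfur of the ethylsulfonyl group, and N7 carries nothing else.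

Now read the changes off the drawing. The carbon end of the diazo compound, C5, meets the carbon of the nitrile, C3, and a new bond C5-C3 forms. The nitrogen end, N6, meets the nitrile nitrogen N7, and a new bond N6-N7 forms. C5-N1 drops to a single bond. C3-N7 drops to a double bond. N1-N6 is drawn as a double bond on both sides of the arrow.

The product has a new five-membered ring of C3, N7, N6, N1 and C5, with no formal charge on any atom. In it C3 bears the ethylsulfonyl group, and C5 bears its hydrogen and the ester group, as a stereocentre drawn with one configuration.

Both barriers are electronic energies in the gas phase, counted from the separated molecules, on geometries from B3LYP-D3(BJ)/def2-SVP. This step's barrier reads 13.3 kcal/mol at M06-2X/def2-TZVP and 12.0 kcal/mol at ωB97M-V/def2-TZVP, a move by -1.3 kcal/mol. The 47 steps of its class computed alike show -1.8 kcal/mol in the median for that change, eight of ten between -2.9 kcal/mol and -1.0 kcal/mol: this step lies inside that span. For a next step of this class computed alike: add the class's median to the barrier at M06-2X/def2-TZVP and allow for 1.1 kcal/mol: in eight of ten or more of these steps the sum lay that near the barrier at ωB97M-V/def2-TZVP. For this step too the sum came within the allowance: 11.5 kcal/mol, 0.5 kcal/mol from its barrier at ωB97M-V/def2-TZVP; taken as it is, the barrier at M06-2X/def2-TZVP misses that at ωB97M-V/def2-TZVP by 1.3 kcal/mol; this step is itself among the 47 steps counted.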